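`C[N+:4](C)([O-:8])[CH2:5][CH2:3]C(=O)C(F)(F)F`

I start with the bonds. H3-O8 has to form. H3-C3 breaks, and C5-N4 breaks. C3-C5 rises to a double bond. That is one bond formed and two broken, plus one bond that changes its order.

I look at the reactant `C[N+:4](C)([O-:8])[CH2:5][CH2:3]C(=O)C(F)(F)F`. N4 carries the formal positive charge and O8, bonded to it, the formal negative one. C5 is bonded to N4, and C3 is bonded to C5. H3 stands on C3, and C3 is bonded to the carbonyl carbon that bears the trifluoromethyl group. One molecule has to give two: `CN(C)O` and `C=CC(=O)C(F)(F)F`.

I take the saddle point and the minima on both sides as optimised at B3LYP-D3(BJ)/def2-SVP in the gas phase. Every other level is a single point on those structures. So I have three questions. How high is the barrier at each level? What reaction energy does each level give? How far does each barrier stand from the value at the geometry's own level?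

For the numbers, energies are given in electronic energy at B3LYP-D3(BJ)/def2-SVP in the gas phase, unless something else is named, and a barrier is counted from the reactant at its lowest located minimum. My starting point is the geometry's own level, where the calculation finds a 9.3 kcal/mol barrier in electronic energy above the reactant at its lowest located minimum at B3LYP-D3(BJ)/def2-SVP in the gas phase.

Now I keep the structures and change the level. The first single point gives a 10.7 kcal/mol barrier in electronic energy above the reactant at its lowest located minimum at B3LYP/6-31G(d)//B3LYP-D3(BJ)/def2-SVP in the gas phase. The second brings a 9.7 kcal/mol barrier in electronic energy above the reactant at its lowest located minimum at B3LYP-D3(BJ)/def2-TZVP//B3LYP-D3(BJ)/def2-SVP in the gas phase. Then I turn to a different functional, which gives a 13.1 kcal/mol barrier in electronic energy above the reactant at its lowest located minimum at M06-2X/6-31G(d)//B3LYP-D3(BJ)/def2-SVP in the gas phase. With its other basis set, I get an 11.1 kcal/mol barrier in electronic energy above the reactant at its lowest located minimum at M06-2X/def2-TZVP//B3LYP-D3(BJ)/def2-SVP in the gas phase. The final single point brings a 9.9 kcal/mol barrier in electronic energy above the reactant at its lowest located minimum at ωB97X-D/def2-TZVP//B3LYP-D3(BJ)/def2-SVP in the gas phase.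

Now the far end of the step, with the two products apart. The geometry's own level gives a reaction energy in electronic energy between the separate, relaxed molecules of the two sides at B3LYP-D3(BJ)/def2-SVP in the gas phase that comes to 13.4 kcal/mol. In the same order, the single points begin with a reaction energy in electronic energy between the separate, relaxed molecules of the two sides at B3LYP/6-31G(d)//B3LYP-D3(BJ)/def2-SVP in the gas phase that comes to 7.9 kcal/mol. Then comes a reaction energy in electronic energy between the separate, relaxed molecules of the two sides at B3LYP-D3(BJ)/def2-TZVP//B3LYP-D3(BJ)/def2-SVP in the gas phase that comes to 8.7 kcal/mol. The next pair is a reaction energy in electronic energy between the separate, relaxed molecules of the two sides at M06-2X/6-31G(d)//B3LYP-D3(BJ)/def2-SVP in the gas phase that comes to 17.6 kcal/mol and a reaction energy in electronic energy between the separate, relaxed molecules of the two sides at M06-2X/def2-TZVP//B3LYP-D3(BJ)/def2-SVP in the gas phase that comes to 12.1 kcal/mol. I close this round with a reaction energy in electronic energy between the separate, relaxed molecules of the two sides at ωB97X-D/def2-TZVP//B3LYP-D3(BJ)/def2-SVP in the gas phase that comes to 10.5 kcal/mol.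

Last question: the barriers, each set against the geometry's own level, in the same order. I begin with the first single point: in electronic energy in the gas phase, the change from B3LYP-D3(BJ)/def2-SVP to B3LYP/6-31G(d)//B3LYP-D3(BJ)/def2-SVP raises the barrier, counted from the reactant at its lowest located minimum, by 1.4 kcal/mol. For the second, in electronic energy in the gas phase, the change from B3LYP-D3(BJ)/def2-SVP to B3LYP-D3(BJ)/def2-TZVP//B3LYP-D3(BJ)/def2-SVP moves the barrier, counted from the reactant at its lowest located minimum, by 0.4 kcal/mol, which counts as about the same. On to the third: in electronic energy in the gas phase, the change from B3LYP-D3(BJ)/def2-SVP to M06-2X/6-31G(d)//B3LYP-D3(BJ)/def2-SVP raises the barrier, counted from the reactant at its lowest located minimum, by 3.8 kcal/mol. For the fourth, in electronic energy in the gas phase, the change from B3LYP-D3(BJ)/def2-SVP to M06-2X/def2-TZVP//B3LYP-D3(BJ)/def2-SVP raises the barrier, counted from the reactant at its lowest located minimum, by 1.8 kcal/mol. I finish with the fifth: in electronic energy in the gas phase, the change from B3LYP-D3(BJ)/def2-SVP to ωB97X-D/def2-TZVP//B3LYP-D3(BJ)/def2-SVP moves the barrier, counted from the reactant at its lowest located minimum, by 0.6 kcal/mol, which counts as about the same.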